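Two bonds have to be made in `O=C(C(F)(F)F)[C:1]#[N+:6][S-:3].c1csc([CH:8]=[O:7])c1>>O=C(C(F)(F)F)[C:1]1=[N:6][S:3][O:7][C@H:8]1c1cccs1`: C1-C8 and S3-O7. None is drawn as breaking. C8-O7 drops to a single bond, and C1-N6, drawn triple on the left, is drawn double on the right. One partner, `O=C([C:1]#[N+:6][S-:3])C(F)(F)F`, carries a trifluoroacetyl group on C1 and has N6 between C1 and S3. As drawn, N6 bears a positive and S3 a negative formal charge. The other partner, `[O:7]=[CH:8]c1cccs1`, brings the carbonyl group C8-O7, with a thiophene ring on C8. The product `O=C(C1=NSO[C@H]1c1cccs1)C(F)(F)F` carries a new five-membered ring, and its atoms bear no formal charges.

The step drawn here, read from left to right, is a 1,3-dipolar cycloaddition of a nitrile sulfide to a carbonyl group.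

This way round is computed here as a rival to the other one; whether partners of these two kinds take it in an experiment is not said here.

Several numbers may be quoted for one saddle point, all of them correct, so the word barrier needs a definition. How high does this saddle point stand? As a convention, barriers are counted from the separated molecules; unless something else is named they are given in electronic energy, in the gas phase, at ωB97M-V/def2-TZVP//B3LYP-D3(BJ)/def2-SVP. The step faces a barrier of 14.4 kcal/mol in electronic energy above the separated molecules at ωB97M-V/def2-TZVP//B3LYP-D3(BJ)/def2-SVP in the gas phase.

From where else may the climb be counted? The minimum at the reactant end of the path is the complex of the two partners, a starting point of its own. Seen from there, the same saddle point carries a barrier of 20.3 kcal/mol in electronic energy above the complex of the two partners at ωB97M-V/def2-TZVP//B3LYP-D3(BJ)/def2-SVP in the gas phase.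

How far apart do the two zeros lie in the method that produced the structures?

Counted from the complex of the two partners the barrier in electronic energy at B3LYP-D3(BJ)/def2-SVP in the gas phase is 9.2 kcal/mol higher than counted from the separated molecules. One caution: in a basis of this size each partner borrows the other's basis functions once the two are close, which lowers the complex and the transition state by a few kcal/mol against the separated molecules (basis-set superposition).

Does the height of the saddle point stay put when the method changes and the structures do not? Keeping the structures of the saddle point and of the minima on both sides as B3LYP-D3(BJ)/def2-SVP gave them, the barrier in electronic energy above the separated molecules in the gas phase is 10.8 kcal/mol at B3LYP-D3(BJ)/def2-SVP, 15.0 kcal/mol at M06-2X/6-31G(d), 16.2 kcal/mol at ωB97X-D/6-311+G(d,p) and 14.4 kcal/mol at ωB97M-V/def2-TZVP. The shifts against the method of the structures can be read one by one. In one comparison, going from B3LYP-D3(BJ)/def2-SVP to M06-2X/6-31G(d)//B3LYP-D3(BJ)/def2-SVP, in electronic energy in the gas phase, raises the barrier, counted from the separated molecules, by 4.2 kcal/mol. In another, going from B3LYP-D3(BJ)/def2-SVP to ωB97X-D/6-311+G(d,p)//B3LYP-D3(BJ)/def2-SVP, in electronic energy in the gas phase, raises the barrier, counted from the separated molecules, by 5.4 kcal/mol.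

Where does the step lead, once the ring has closed? The step has a reaction energy of -24.2 kcal/mol in electronic energy between the minima at the two ends of the path at ωB97M-V/def2-TZVP//B3LYP-D3(BJ)/def2-SVP in the gas phase. The path shows a reaction energy of -6.7 kcal/mol in electronic energy between the minima at the two ends of the path at B3LYP-D3(BJ)/def2-SVP in the gas phase.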